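`C[Si](C)(C)C[C:3]1=[CH:7][CH2:8][N:9]=[N:1][C@H:6]1C>>C[Si](C)(C)C/[C:3](=[CH:6]/C)[CH:7]=[CH2:8].[N:1]#[N:9]`

`C[C@H:6]1[N:1]=[N:9][CH2:8][CH:7]=[C:3]1C(=O)C(F)(F)F>>C/[CH:6]=[C:3](/C(=O)C(F)(F)F)[CH:7]=[CH2:8].[N:1]#[N:9]`

The pair shown is made of two reactions of a single class: from left to right as drawn, a retro-Diels-Alder loss of dinitrogen from a 3,6-dihydropyridazine to a diene each time.

In both the (trimethylsilyl)methyl member and the trifluoroacetyl member, the left-hand side is one molecule, a six-membered ring of four carbon atoms and two adjacent nitrogen atoms, and the right-hand side is two molecules, an open-chain diene and dinitrogen. The ring runs C3, C7, C8, N9, N1, C6 and back to C3, with double bonds drawn at C3-C7 and N9-N1. The bond changes are the same in both members. C6-N1 breaks and C8-N9 breaks, which opens the ring and leaves N1 and N9 bonded only to each other. C6-C3 rises to a double bond, C7-C8 rises to a double bond, C3-C7 drops to a single bond, and N9-N1 rises to a triple bond. One group is changed, the one on C3: (trimethylsilyl)methyl in the (trimethylsilyl)methyl member, trifluoroacetyl in the trifluoroacetyl member. On the left-hand side it stands on a ring carbon next to C6, an end of a bond that breaks. On the right-hand side it stands on the same atom, the inner diene carbon between C6 and C7. C3 is itself an atom whose bonds change, and C7 separates it from C8.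

The four reaction energies are electronic energies, computed at B3LYP-D3(BJ)/def2-SVP; reactants and products keep their gas-phase structures, and the solvent model is applied to these in a single-point calculation; reaction energies are ranked with their signs, the more negative being the lower, and not ranked at 1.0 kcal/mol or less apart; a reaction energy is, for both members, the difference between the separate, relaxed molecules of the two sides, left-hand side subtracted from right-hand side. For the reaction energy in the gas phase the calculation returns -29.3 kcal/mol for the (trimethylsilyl)methyl member and -27.4 kcal/mol for the trifluoroacetyl member: the (trimethylsilyl)methyl member is lower in reaction energy by 1.9 kcal/mol. The (trimethylsilyl)methyl member's reaction energy in a conductor-like polarizable continuum model of acetonitrile amounts to -25.9 kcal/mol, the trifluoroacetyl member's to -24.1 kcal/mol; the two differ by 1.8 kcal/mol, with the (trimethylsilyl)methyl member the lower. On paper, the trifluoroacetyl member's reaction forwards and the (trimethylsilyl)methyl member's backwards add up to an exchange, whose energy is the trifluoroacetyl member's reaction energy less the (trimethylsilyl)methyl member's. On going from the gas phase to the conductor-like model of acetonitrile the reaction energy of the (trimethylsilyl)methyl member shifts by +3.4 kcal/mol, the one of the trifluoroacetyl member by +3.3 kcal/mol; that takes the difference from +1.9 kcal/mol to +1.8 kcal/mol: a change of 0.1 kcal/mol. The count for this class covers 315 pairs built from 253 reactions: the median sizes are 3.2 kcal/mol for the shift of a reaction energy and 0.4 kcal/mol for the change of a difference; in eight pairs out of ten the change stays at 0.8 kcal/mol or less; a lower member is named in the gas phase in 240 pairs; in the conductor-like model of acetonitrile that member stays lower in 221, gives way in 1, and the call is too close in 18; this pair is part of that count. On a further pair from this class, take the difference in the conductor-like model of acetonitrile to be its value in the gas phase: within 0.8 kcal/mol of that value eight times out of ten; the ranking is kept in 221 of 240 ranked pairs; single reaction energies are shifted at least twice as much, 3.2 kcal/mol against 0.4 kcal/mol in the median; the counts compare one setting with the other and give no verdict on the continuum model. Held against that rule, this pair's difference changes by 0.1 kcal/mol, within the rule's 0.8 kcal/mol; and the (trimethylsilyl)methyl member keeps the lower reaction energy from the gas phase to the conductor-like model of acetonitrile.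

How often such an estimate holds was counted on some computed cases of the class; for further cases it may hold less often.

B3LYP-D3(BJ)/def2-SVP puts the gas-phase reaction energies too high: on the same geometries ωB97M-V/def2-TZVP gives -33.8 kcal/mol for the (trimethylsilyl)methyl member and -33.3 kcal/mol for the trifluoroacetyl member. By those values the two reaction energies are too close to rank. In acetonitrile, by the same solvent shifts as above, they become -30.4 kcal/mol for the (trimethylsilyl)methyl member and -30.0 kcal/mol for the trifluoroacetyl member, so there the two reaction energies are too close to rank.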